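A: Start with the reactant as drawn, `C/[C:6](N)=[C:1](\O)[CH2:3][CH:8]=O`. C6 carries a methyl group and an amino group and is joined by a double bond to C1, which carries a hydroxyl group. C1 is also bonded to the methylene carbon C3, and C3 bears the formyl carbon C8.

B: And the product?

A: The product is `[CH2:3]=[C:1](O)[C@:6](C)(N)[CH:8]=O`. The formyl group now sits on C6, next to the methyl and amino groups, and C3 is a terminal methylene end.

B: So which bonds have to change?

A: C6-C8 forms and C3-C8 breaks. C3-C1 rises to a double bond, and C1-C6 drops to a single bond. The reacting atoms C6, C1, C3 and C8 form a ring of four atoms at the transition state.

B: What would one say from the structures alone?

A: The forecaster reasoned that the hydroxyl and amino groups push electron density into the double bond. It reasoned that C6 would therefore attack the carbonyl carbon C8. The forecaster expected C6-C8 to change before C3-C8, since the old bond should weaken only once the carbonyl had taken up electrons.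

B: And the cost, and the course?

A: The forecaster thought the four-membered arrangement would be costly, and it thought that the two donor groups would ease the cost. It expected the transition state to be central. The forecaster pictured a path in one stage, because a closed four-membered form should not linger.

B: Then conventions, before we walk the path.

A: Throughout, energies are given in electronic energy at B3LYP-D3(BJ)/def2-SVP in the gas phase, unless something else is named, and a barrier is counted from the minimum at the reactant end of the path. Also, bond orders are Wiberg bond orders in the IAO basis.

B: Where do the formyl carbon and its two partners stand at the reactant end of the stretch?

A: In the calculation, 2% into the stretch of the path in which the bonds change, the electronic energy at B3LYP-D3(BJ)/def2-SVP in the gas phase stands at 17.2 kcal/mol above the minimum at the reactant end of the path; C6-C8 is 2.45 Å long (bond order 0.09), C3-C8 is 1.55 Å long (0.94).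

B: How high is the top?

A: The path passes over a 52.8 kcal/mol barrier in electronic energy above the minimum at the reactant end of the path at B3LYP-D3(BJ)/def2-SVP in the gas phase. On the same geometries the second method yields a 53.6 kcal/mol barrier in electronic energy above the minimum at the reactant end of the path at ωB97M-V/def2-TZVP//B3LYP-D3(BJ)/def2-SVP in the gas phase.

B: And against the estimate?

A: On the height, the blind forecast of 33.0 kcal/mol for the barrier in electronic energy above the minimum at the reactant end of the path at B3LYP-D3(BJ)/def2-SVP in the gas phase was 19.8 kcal/mol too low.

B: Where on the stretch does the saddle sit?

A: The transition state lies at 49% of the stretch of the path in which the bonds change. The blind forecast that the transition state would be central holds: judged by how far the bond changes have come, the transition state is central.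

B: Now look at C8 again on the product side, between C3 and C6.

A: There, 73% into the stretch of the path in which the bonds change, the electronic energy at B3LYP-D3(BJ)/def2-SVP in the gas phase stands at 36.7 kcal/mol above the minimum at the reactant end of the path; C6-C8 is 1.76 Å long (bond order 0.75), C3-C8 is 2.27 Å long (0.19).

B: Do the two bonds to C8 show a sequence?

A: Each has its midpoint: C3-C8 is half changed at 47% of the stretch of the path in which the bonds change, and C6-C8 is half changed at 51% of that stretch. As for the sequence, the blind forecast that C6-C8 would change before C3-C8 along the path stays open: the calculation does not settle it.

B: And the number of stages?

A: Regarding the shape of the path, the forecast that the path would run in one stage holds: the path has a single stage.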